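`N#CC[C@H:4]1[CH2:1][CH:6]=[N:8]1`

C1-C4 is the one bond that has to be broken in `N#CC[C@H:4]1[CH2:1][CH:6]=[N:8]1>>N#CC/[CH:4]=[N:8]\[CH:6]=[CH2:1]`, and nothing forms between atoms that are unbonded on the left. The other three changes fall on bonds that are already there. C1-C6 rises to a double bond, N8-C4 rises to a double bond, and C6-N8 drops to a single bond. The molecule on the left is a four-membered ring that holds one carbon-nitrogen double bond. C6 and N8 hold that double bond. C4 is the ring carbon that carries the side chain, a methylene group with a cyano group on it, and C1 is the ring methylene group. On the right the ring is open: a chain runs from C1 through C6 and N8 to C4, and the side chain stays on C4. The side chain takes part in none of the bond changes. The stereocentre at C4 on the left is gone on the right, where C4 is a doubly bonded carbon. C4 and C6 each have one hydrogen on both sides of the arrow, and C1 keeps its two hydrogens, so no hydrogen moves. N8 carries no hydrogen on either side. The step takes one molecule to one molecule of the same formula, with no other reagent drawn.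

The step drawn here, read from left to right, is a four-electron ring opening of a 1-azetine.

In what comes next, barriers are counted from the minimum at the reactant end of the path; unless something else is named they are given in electronic energy, in the gas phase, at B3LYP-D3(BJ)/def2-SVP. The bond orders are of Wiberg's kind, in the IAO basis.

How many stages does the path have? The path has a single stage.

The bond to watch on this path is C1-C4: 4% into the stretch of the path in which the bonds change, the electronic energy at B3LYP-D3(BJ)/def2-SVP in the gas phase stands at 15.6 kcal/mol above the minimum at the reactant end of the path; C1-C4 is 1.79 Å long (bond order 0.92).

Where does the transition state lie? The transition state comes at 47% of the stretch of the path in which the bonds change, and judged by how far the bond changes have come, the transition state is central.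

How high is the climb to that point? The calculation gives a 38.7 kcal/mol barrier in electronic energy above the minimum at the reactant end of the path at B3LYP-D3(BJ)/def2-SVP in the gas phase. Beside it stands a 42.2 kcal/mol barrier in electronic energy above the minimum at the reactant end of the path at ωB97M-V/def2-TZVP//B3LYP-D3(BJ)/def2-SVP in the gas phase.

Where along the stretch does C1-C4 reach the middle of its change? C1-C4 is half changed at 49% of the stretch of the path in which the bonds change.

Then look at C1-C4 again: 74% into the stretch of the path in which the bonds change, the electronic energy at B3LYP-D3(BJ)/def2-SVP in the gas phase stands at 29.0 kcal/mol above the minimum at the reactant end of the path; C1-C4 is 2.36 Å long (bond order 0.24). The point at 74% of that stretch is not the path's end: its energy stands 33.7 kcal/mol above the minimum at the product end of the path. In the calculation the step has a reaction energy in electronic energy between the minima at the two ends of the path at B3LYP-D3(BJ)/def2-SVP in the gas phase that comes to -4.7 kcal/mol.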